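`COC[C:1]1=[C:7](C)[CH2:4][N:3]=[N:5][CH2:8]1>>COC[C:1]([C:7](C)=[CH2:4])=[CH2:8].[N:3]#[N:5]`

`CCOC(=O)[C:1]1=[C:7](C)[CH2:4][N:3]=[N:5][CH2:8]1>>CCOC(=O)[C:1]([C:7](C)=[CH2:4])=[CH2:8].[N:3]#[N:5]`

The two reactions shown share their class: either one, taken from left to right as drawn, is a retro-Diels-Alder loss of dinitrogen from a 3,6-dihydropyridazine to a diene.

Same frame in the methoxymethyl member and the ethoxycarbonyl member: the left-hand side is one molecule, a six-membered ring running C1, C7, C4, N3, N5, C8 and back to C1, with double bonds at C1-C7 and N3-N5 and a methyl group on C7. The right-hand side is two molecules, dinitrogen and an open-chain diene. The bond changes are the same too, so I note them once. C4-N3 and C8-N5 break, which opens the ring, and N3 and N5 make up the dinitrogen. C1-C7 drops to a single bond. C1-C8 and C4-C7 rise to double bonds, giving the diene chain C8, C1, C7, C4, and N3-N5 is a triple bond on the right-hand side. The one thing that differs is the group on C1: methoxymethyl in the methoxymethyl member, ethoxycarbonyl in the ethoxycarbonyl member. C1 is itself an atom whose bonds change. On the left-hand side the group stands on this ring carbon, next to C8, the carbon of C8-N5. On the right-hand side it stands on the same C1, an inner diene carbon between C8 and C7.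

The same structures, those optimised in the gas phase, are used in both media; a difference of 1.0 kcal/mol or less is too close to call; above that, the lower reaction energy is the more negative or less positive one; what is compared throughout is the electronic reaction energy at B3LYP-D3(BJ)/def2-SVP; both reaction energies are defined alike: the difference between the separate, relaxed molecules of the two sides, with the left-hand side subtracted. In the gas phase the methoxymethyl member shows a reaction energy of -29.9 kcal/mol, the ethoxycarbonyl member one of -25.8 kcal/mol; the methoxymethyl member's reaction energy is the lower of the two, by 4.1 kcal/mol. In a conductor-like polarizable continuum model of toluene the reaction energy of the methoxymethyl member is -27.5 kcal/mol and that of the ethoxycarbonyl member -23.9 kcal/mol; the methoxymethyl member's reaction energy is the lower of the two, by 3.6 kcal/mol. On paper, the ethoxycarbonyl member's reaction forwards and the methoxymethyl member's backwards add up to an exchange, whose energy is the ethoxycarbonyl member's reaction energy less the methoxymethyl member's. The shifts from the gas phase to the conductor-like model of toluene are +2.4 kcal/mol (the methoxymethyl member) and +1.9 kcal/mol (the ethoxycarbonyl member); the difference between the two changes by 0.5 kcal/mol, from +4.1 kcal/mol to +3.6 kcal/mol. For this class the count runs over 315 pairs, which draw on 253 reactions: 0.2 kcal/mol is the median size of a difference's change, 1.7 kcal/mol that of a reaction energy's shift; in eight pairs out of ten the change is 0.4 kcal/mol or less; for the 240 pairs that can be ranked in the gas phase, the ranking in the conductor-like model of toluene is the same in 233, reversed in none and too close to call in 7; this pair was itself counted. Given a further pair from this class, the difference in the gas phase is kept as the estimate in the conductor-like model of toluene, with 0.4 kcal/mol either way covering eight cases out of ten; the ranking is kept in 233 of 240 ranked pairs; for a single reaction energy the median shift is 1.7 kcal/mol, two times the difference's 0.2 kcal/mol or more; the accuracy of the continuum model is not what these counts test. Carried over unchanged, this pair's difference would be off by 0.5 kcal/mol, outside the 0.4 kcal/mol allowed; and the methoxymethyl member keeps the lower reaction energy from the gas phase to the conductor-like model of toluene.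

How often such an estimate holds was counted on some computed cases of the class; for further cases it may hold less often.

B3LYP-D3(BJ)/def2-SVP puts the gas-phase reaction energies too high: on the same geometries ωB97M-V/def2-TZVP gives -35.1 kcal/mol for the methoxymethyl member and -31.8 kcal/mol for the ethoxycarbonyl member.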